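`C1([N:6](C)[CH:2]2[CH2:5][CH2:3][N:8]([CH2:7][CH2:1]2)[CH:4](c2ccccc2)c2ccccc2)CN(C1)C(c1c(C)nccc1C)=O`

The moving part is the piperidine ring C5-C3-N8-C7-C1-C2, which bears a diphenylmethyl group on N8 and, on C2, the methylated amine N6 that leads to an azetidine and onward through an amide carbonyl to a dimethylpyridine: `C1([N:6](C)[CH:2]2[CH2:5][CH2:3][N:8]([CH2:7][CH2:1]2)[CH:4](c2ccccc2)c2ccccc2)CN(C1)C(c1c(C)nccc1C)=O`. The step is a piperidine ring passing out of its chair. The ring atoms C3 and C7 flank N8, while C1 and C5 flank C2. C4 on N8 is axial and N6 on C2 is equatorial in the starting chair. A neural network potential named OrbMol v2 yielded both geometries and energies.

The forecaster began from cyclohexane, whose departure from the chair passes a half-chair-like crest and ends in a twist-boat some way above the chair. Swapping a ring carbon for nitrogen was taken to trim both values a little, as the shorter bonds were offset by fewer eclipsing hydrogens and the nitrogen carried a lone pair in place of a hydrogen. The decisive feature seemed to be the starting chair, where the large diphenylmethyl group C4 pressed against the axial hydrogens at C1 and C5, leaving the start already strained, though dispersion between the phenyl rings and the ring hydrogens was thought to return some of that in the gas phase. Twisting was judged to carry C4 away from those hydrogens and release part of the strain on the way up, and both the barrier and the end energy were accordingly placed under the parent values. The substituent N6 on C2 was seen pointing away, staying roughly pseudo-equatorial and adding at most a minor gauche penalty in the twist form. The azetidine amide and the pyridine were treated as spectators unless they folded back weakly. The forecaster therefore committed to a barrier somewhat under the parent crest and a twist-boat only a short way above the start.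

The two minima are a chair and a twist-boat. The total pucker of the ring goes from 0.56 Å in the chair to 0.55 Å at the saddle and to 0.78 Å in the twist-boat. In the chair the sum of the three bond angles at N8 is about 335°, at the transition state 339°, in the twist-boat about 335°. Values are gas-phase electronic energy, counted from the first minimum, except where stated. The step requires a barrier of 10.5 kcal/mol in electronic energy. The path was traced from one starting conformer. The same crossing demands a free energy barrier of 11.4 kcal/mol at 298 K (low modes treated after Grimme), and the twist-boat faces a return barrier of 5.2 kcal/mol in electronic energy. Counted from the start, the final form is 5.3 kcal/mol higher in electronic energy. In free energy at 298 K, end minus start is 5.0 kcal/mol. A chair with an axial group need not be the lower of the ring's two chairs. The potential was trained to match ωB97M-V/def2-TZVPD. The azetidine and the pyridine remain attached through N6 throughout. The other chair lies beyond this step and was not calculated. Set beside these figures, the forecast receives two verdicts. On the barrier in electronic energy the forecaster offered 8.5 kcal/mol, which is 2.0 kcal/mol too low. On end minus start in electronic energy the forecaster said 3.0 kcal/mol, which is 2.3 kcal/mol too low.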